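The trimethylsilyl member: `CC[C:8]#[N+:4][N-:6]C.C[Si](C)(C)[C:9]#[CH:3]>>CC[c:8]1[n:4][n:6](C)[cH:3][c:9]1[Si](C)(C)C`

The 4-nitrophenyl member: `CC[C:8]#[N+:4][N-:6]C.O=[N+]([O-])c1ccc([C:9]#[CH:3])cc1>>CC[c:8]1[n:4][n:6](C)[cH:3][c:9]1-c1ccc([N+](=O)[O-])cc1`

One class holds both reactions shown: taken from left to right as drawn, either one is a 1,3-dipolar cycloaddition of a nitrile imine to an alkyne.

The single change between them is the group on C9: a trimethylsilyl group in the trimethylsilyl member, a 4-nitrophenyl group in the 4-nitrophenyl member. Left-hand side, both members: the nitrile imine, a chain of C8, N4 and N6 with an ethyl group on C8 and a methyl group on N6, formal plus on N4, formal minus on N6; next to it the alkyne, C9 triple-bonded to C3, with a hydrogen on C3. Right-hand side, both members: one molecule with a ring of five atoms, running C8, N4, N6, C3, C9 and back to C8. New bonds: C8-C9 and N6-C3. No link between labelled atoms is gone. The triple bonds drawn at C8-N4 and C9-C3 stand as ring bonds on the right-hand side, and the formal charges on N4 and N6 are absent there. Now the group. On both sides it is bonded to C9, an atom that takes on a new bond; on the right-hand side C9 is the ring carbon between C8 and C3. In the trimethylsilyl member the silicon itself is the atom on C9. In the 4-nitrophenyl member a carbon of the phenyl ring is the atom on C9, and the nitro group stands further off, on the opposite carbon of that phenyl ring.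

A reaction energy is, for both members, the difference between the separate, relaxed molecules of the two sides, left-hand side subtracted from right-hand side; a difference of 1.0 kcal/mol or less is too close to call; above that, the lower reaction energy is the more negative or less positive one; reactants and products keep the structures optimised at B3LYP-D3(BJ)/def2-SVP, at whichever level their energy is computed; the four reaction energies are electronic energies, computed for the gas phase.

For the reaction energy at B3LYP-D3(BJ)/def2-SVP the calculation returns -107.2 kcal/mol for the trimethylsilyl member and -112.2 kcal/mol for the 4-nitrophenyl member: a difference of 5.0 kcal/mol, and the 4-nitrophenyl member lies lower.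

At ωB97M-V/def2-TZVP the trimethylsilyl member shows a reaction energy of -107.8 kcal/mol, the 4-nitrophenyl member one of -113.9 kcal/mol: a difference of 6.1 kcal/mol, and the 4-nitrophenyl member lies lower.

The difference, the 4-nitrophenyl member's reaction energy less the trimethylsilyl member's, is what a formal exchange would cost or give: the 4-nitrophenyl member's reaction forwards together with the trimethylsilyl member's backwards.

The step from B3LYP-D3(BJ)/def2-SVP to ωB97M-V/def2-TZVP changes the reaction energy of the trimethylsilyl member by -0.6 kcal/mol and that of the 4-nitrophenyl member by -1.7 kcal/mol; the difference was -5.0 kcal/mol and becomes -6.1 kcal/mol: a change of 1.1 kcal/mol.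

For this class the count runs over 114 pairs, which draw on 136 reactions: the median shift of a reaction energy is 2.5 kcal/mol in size, the median change of a difference 0.4 kcal/mol; eight in ten differences change by 1.1 kcal/mol or less; a lower member is named at B3LYP-D3(BJ)/def2-SVP in 87 pairs; at ωB97M-V/def2-TZVP that member stays lower in 83, gives way in none, and the call is too close in 4; this pair was itself counted.

If the pair is a new one of this class, carry the difference at B3LYP-D3(BJ)/def2-SVP over unchanged; eight times out of ten the difference at ωB97M-V/def2-TZVP lies within 1.1 kcal/mol of that; in 83 of the 87 ranked pairs the lower member stays the same; single reaction energies are shifted at least twice as much, 2.5 kcal/mol against 0.4 kcal/mol in the median; what is measured is the change of level, not the error of either level.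

This pair's own difference changes by 1.1 kcal/mol between the two settings, within the rule's 1.1 kcal/mol; the ranking is the same both times: the 4-nitrophenyl member lies lower at B3LYP-D3(BJ)/def2-SVP and at ωB97M-V/def2-TZVP.

How often such an estimate holds was counted on some computed cases of the class; for further cases it may hold less often.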